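In `Br[C:1]([CH:4]=[CH2:8])=[CH2:5].C[C:9](C1CC1)=[S:2]>>C[C@@:9]1(C2CC2)[CH2:5][C:1](Br)=[CH:4][CH2:8][S:2]1`, what happens at C5-C9, C8-S2 and C9-S2: which bonds have to be made, and which broken?

As drawn, from left to right, this step is a hetero-Diels-Alder reaction of a diene with a thiocarbonyl compound.

Start with the left side. The diene is a four-carbon chain, C5, C1, C4, C8, with C5-C1 and C4-C8 drawn as double bonds; C5 and C8 are its two methylene ends, C4 carries one hydrogen, and C1 carries the bromine. Its partner is a thioketone: C9 is double-bonded to S2 and carries a methyl group and a cyclopropyl group. Two bonds form: C5-C9, from the methylene end next to the bromine-bearing C1, and C8-S2, from the other methylene end. On the drawing, no two atoms part company: C9-S2 drops to a single bond, C5-C1 and C4-C8 each drop to a single bond, and C1-C4 rises to a double bond. The product is a six-membered ring of S2, C9, C5, C1, C4 and C8, with the bromine on C1. In that ring C9 bears the methyl group and the cyclopropyl group beside its bonds to C5 and S2, and it is drawn as a stereocentre of one definite configuration.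

Reaction energies are differences between the separate, relaxed molecules of the two sides; electronic energies in the gas phase are used throughout; the geometries come from B3LYP-D3(BJ)/def2-SVP and stay the same at both levels. This step's reaction energy is -34.1 kcal/mol at B3LYP-D3(BJ)/def2-SVP and -28.6 kcal/mol at B3LYP-D3(BJ)/def2-TZVP; the shift is +5.5 kcal/mol. In this class, with 160 steps counted, the median shift is +5.4 kcal/mol, with eight of ten between +4.4 kcal/mol and +6.3 kcal/mol; this step is among those counted and lies inside that span. On a further step of the class, the class's rule gives that step's reaction energy at B3LYP-D3(BJ)/def2-TZVP as the one at B3LYP-D3(BJ)/def2-SVP plus 5.4 kcal/mol, usually to within 1.0 kcal/mol (how far that span reaches from its median); it is the shift's spread that the margin measures: how near either level comes to the true value is another matter. This step by the rule: -34.1 kcal/mol plus 5.4 kcal/mol comes to -28.7 kcal/mol; the value computed at B3LYP-D3(BJ)/def2-TZVP is -28.6 kcal/mol; the difference, 0.1 kcal/mol, is inside the margin; if the 5.4 kcal/mol is left out, the gap comes to 5.5 kcal/mol.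

How often such an estimate holds was counted on some computed cases of the class; for further cases it may hold less often.

With the geometries unchanged, a better level, ωB97M-V/def2-TZVP, gives this step a reaction energy of -36.9 kcal/mol.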